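Student: Which bonds have to be made and broken in `C[C:2](=[CH2:1])[N-:8][N+:9]#[C:6]c1ccc(Br)cc1>>C[C:2]1=[N:8][N:9]=[C:6](c2ccc(Br)cc2)[CH2:1]1`?

Tutor: C6-C1 has to be made, joining the two ends of the chain, and no bond between labelled atoms has to break outright. As drawn, from left to right, this step is a 1,5-electrocyclisation of an N-vinyl nitrile imine. On the left stands an open chain of five atoms, running C1, C2, N8, N9, C6. C1 is a methylene end bearing two hydrogens, and C2 carries a methyl group. N8 bears a formal negative charge, and N9 bears a formal positive charge. C6 carries a bromophenyl group, with the bromine para to C6 on that benzene ring. On the right stands a molecule with no formal charges. Its core is a five-membered ring with two adjacent nitrogens. C2-C1 drops to a single bond, and N8-C2 rises to a double bond. C6-N9, drawn as a triple bond on the left, is drawn as a double bond on the right. C1 is now a ring methylene, bonded to both C2 and C6.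

The energies are electronic, in the gas phase; one set of geometries, optimised at B3LYP-D3(BJ)/def2-SVP, serves both levels; a reaction energy is the difference between the reactant and the product, each at its lowest located minimum. From B3LYP-D3(BJ)/def2-SVP to ωB97M-V/def2-TZVP this step's reaction energy goes from -40.8 kcal/mol to -52.2 kcal/mol, a shift of -11.4 kcal/mol. Among the 133 steps counted for this class, the median shift is -11.2 kcal/mol, with eight of ten between -12.4 kcal/mol and -10.3 kcal/mol; among those counted, this step lies inside that span. For a further step of this class, take 11.2 kcal/mol off the value at B3LYP-D3(BJ)/def2-SVP, and the result estimates that step's reaction energy at ωB97M-V/def2-TZVP, usually to within 1.2 kcal/mol (how far that span reaches from its median); the margin is on the shift between the two levels alone, not on how accurate either level is. This step by the rule: -40.8 kcal/mol less 11.2 kcal/mol comes to -52.0 kcal/mol, against -52.2 kcal/mol at ωB97M-V/def2-TZVP; the difference, 0.2 kcal/mol, is inside the margin.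

How often such an estimate holds was counted on some computed cases of the class; for further cases it may hold less often.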